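Start with what is drawn. The reactant `C/[CH:1]=[C:2](\C)[C:3](N)=[O:6]` is an unsaturated primary amide. C1 is the outer alkene carbon and carries a methyl group and one hydrogen. C2, the inner alkene carbon, carries a second methyl group and is joined to the carbonyl carbon C3. C3 holds the amino group and the carbonyl oxygen O6. The product `C[CH:1]1[O:6][C:3](N)=[C:2]1C` is a ring of four atoms: C1, C2, C3 and O6. To get there, C1-O6 forms. C2-C1 drops to a single bond, C3-C2 rises to a double bond, and C3-O6 drops to a single bond. Nothing is cut; the two double bonds give way to one in the middle of the chain and the ends join.

What would one guess from the drawings alone? The forecaster reasoned that the reactant gives up the delocalisation of its amide and its conjugation with the alkene for a small ring with a double bond in it. It expected the step to be steeply endothermic for that reason. The forecaster concluded that the transition state should therefore look like the product and lie late on the path. The barrier was expected to be an ordinary ring-closing cost stacked on top of that endothermicity. The forecaster pictured a single pericyclic event, so the path should run in one stage with no intermediate.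

Now walk the path from the amide end. Two conventions are needed: the level is B3LYP-D3(BJ)/def2-SVP in the gas phase and the energies are given in electronic energy, unless something else is named; a barrier is counted from the minimum at the reactant end of the path, and by bond order is meant the Wiberg bond order in the IAO basis.

The thing to watch is the gap between the oxygen and the methyl-bearing alkene carbon. The calculation puts a first stop on the way up: 28% into the stretch of the path in which the bonds change, the electronic energy at B3LYP-D3(BJ)/def2-SVP in the gas phase stands at 51.0 kcal/mol above the minimum at the reactant end of the path; C1-O6 is 2.11 Å long (bond order 0.22).

Next, look at the same contact at the top of the profile. There the calculation gives this situation: 54% into that stretch the energy stands at 56.7 kcal/mol; C1-O6 is 1.92 Å long (bond order 0.52).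

How high is the top, then? The calculation gives a 56.7 kcal/mol barrier in electronic energy above the minimum at the reactant end of the path at B3LYP-D3(BJ)/def2-SVP in the gas phase. Re-evaluating the energy on the same geometries gives a 55.9 kcal/mol barrier in electronic energy above the minimum at the reactant end of the path at ωB97M-V/def2-TZVP//B3LYP-D3(BJ)/def2-SVP in the gas phase. On the height, the blind forecast of 47.0 kcal/mol for the barrier in electronic energy above the minimum at the reactant end of the path at B3LYP-D3(BJ)/def2-SVP in the gas phase came out 9.7 kcal/mol too low.

Where does the top sit among the bond changes? On that point, the blind forecast that the transition state would be late does not hold: judged by how far the bond changes have come, the transition state is central.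

And how many stages does the closure take? On the course of the path, the forecast that the path would run in one stage holds: the path runs in one stage.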